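`C[C:4]1=[C:10](C=O)[C@:6]2(F)[C:3](=O)[O:9][C@H:2]1[CH:8]=[CH:7]2`

Start with the reactant: bridgehead C6 carries a fluorine atom, bridgehead C2 a hydrogen, and next to them C10 has a formyl group and C4 a methyl group, with a double bond between C10 and C4: `C[C:4]1=[C:10](C=O)[C@:6]2(F)[C:3](=O)[O:9][C@H:2]1[CH:8]=[CH:7]2>>O=[C:3]=[O:9].C[c:4]1[cH:2][cH:8][cH:7][c:6](F)[c:10]1C=O`. As drawn, from left to right, this step is a retro-Diels-Alder loss of carbon dioxide from the bicyclic adduct of a 2-pyrone and an alkyne. What links the two bridgeheads? You can count three bridges of two atoms each: C10 and C4, then C7 and C8 with a double bond of their own, and the lactone bridge of carbonyl carbon C3 and ring oxygen O9. Which bonds change? C6-C3 breaks and C2-O9 breaks. O9-C3 rises to a double bond, and C3 with its two oxygens leaves as carbon dioxide, `O=C=O`. What is new in the other product, `C[c:4]1[cH:2][cH:8][cH:7][c:6](F)[c:10]1C=O`? The six carbons C2, C4, C10, C6, C7 and C8 now form a benzene ring. C6-C7, C6-C10, C8-C2 and C2-C4 gain double-bond character, and C7-C8 and C10-C4, drawn double in the reactant, become bonds of that ring. Beyond the ring, C6 now bears only fluorine and C2 only hydrogen. The geometries come from B3LYP-D3(BJ)/def2-SVP; the barriers, electronic energies in the gas phase, count from the reactant at its lowest located minimum. 16.1 kcal/mol at B3LYP/def2-SVP, 15.7 kcal/mol at B3LYP-D3(BJ)/def2-SVP: this step's barrier moves by -0.4 kcal/mol between the two. The class's own record, 357 steps computed alike: a median move of -0.4 kcal/mol, eight of ten from -0.7 kcal/mol to -0.1 kcal/mol: this step lies inside that span. The barrier at B3LYP-D3(BJ)/def2-SVP of a next step computed alike is estimated by its barrier at B3LYP/def2-SVP with the class's median added, give or take 0.3 kcal/mol: eight of ten or more of the counted steps lay inside. This step's own barriers, 16.1 kcal/mol at B3LYP/def2-SVP and 15.7 kcal/mol at B3LYP-D3(BJ)/def2-SVP, differ by 0.4 kcal/mol; once the median is added the distance is 0.0 kcal/mol (the sum: 15.7 kcal/mol): within the allowance. This step is one of the 357 steps counted.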